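How high is the barrier of the step `[cH:2]1[cH:8][n:7][n:10][cH:6][n:11]1.COB(OC)[CH:3]=[CH2:5]>>COB(OC)[C@@H:3]1[C@H:8]2[CH:2]=[N:11][C@H:6]([N:10]=[N:7]2)[CH2:5]1`, and which number does that phrase name?

Two bonds have to be made, C8-C3 and C6-C5, and the drawing breaks no bond outright. C3-C5, C8-N7, N10-C6, C2-C8 and C6-N11 each drops to a single bond. N7-N10 rises to a double bond, and C2-N11 rises to a double bond. In `[cH:2]1[cH:8][n:7][n:10][cH:6][n:11]1` the six ring atoms run C2, C8, N7, N10, C6, N11, so C8 and C6 stand opposite each other. In `[CH2:5]=[CH:3]B(OC)OC` C3 carries the boron atom with its two methoxy groups, and C5 is the methylene end. Joining C3 to C8 and C5 to C6 lays a two-carbon bridge across the ring, and `COB(OC)[C@H]1C[C@@H]2N=C[C@H]1N=N2` is a bicycle with the boron group on that bridge.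

As drawn, from left to right, this step is a Diels-Alder reaction of an azine with an alkene or allene.

Three questions are open. From which starting point is the climb counted? What happens to the number when the method changes and the structures stay? Where does the step end in energy?

A number needs a convention. Unless something else is named, an energy here is an electronic energy at ωB97M-V/def2-TZVP on geometries from B3LYP-D3(BJ)/def2-SVP in the gas phase and a barrier is counted from the separated molecules. On that footing the saddle point carries a barrier of 16.4 kcal/mol at ωB97M-V/def2-TZVP//B3LYP-D3(BJ)/def2-SVP in the gas phase, in electronic energy, above the separated molecules.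

The separated molecules are one starting point. The minimum at the reactant end of the path is another, the complex of the two partners. The same saddle point has a barrier of 21.4 kcal/mol at ωB97M-V/def2-TZVP//B3LYP-D3(BJ)/def2-SVP in the gas phase, in electronic energy, above the complex of the two partners. How far apart do the two zeros lie at the level of the geometries? Here the calculation speaks for that level alone. Counted from the complex of the two partners the barrier in electronic energy at B3LYP-D3(BJ)/def2-SVP in the gas phase is 7.8 kcal/mol higher than counted from the separated molecules. The depth of the complex is no sharp number here: in a double-zeta basis close partners borrow each other's basis functions, and that lowers both the complex and the transition state by a few kcal/mol against the separated molecules.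

Now the method changes while the structures stay. What does each method make of the one saddle point? One set of structures, the saddle point and the minima on both sides as optimised at B3LYP-D3(BJ)/def2-SVP, gives a barrier in electronic energy above the separated molecules in the gas phase of 12.0 kcal/mol at B3LYP-D3(BJ)/def2-SVP, 12.2 kcal/mol at M06-2X/6-31G(d), 14.7 kcal/mol at ωB97X-D/def2-SVP and 16.4 kcal/mol at ωB97M-V/def2-TZVP. Two of these values can also be read as shifts from the level of the geometries. With B3LYP-D3(BJ)/def2-SVP as the reference, M06-2X/6-31G(d)//B3LYP-D3(BJ)/def2-SVP moves the barrier, counted from the separated molecules, by no more than 0.2 kcal/mol, in electronic energy in the gas phase: the two values count as about the same. Next, with B3LYP-D3(BJ)/def2-SVP as the reference, ωB97X-D/def2-SVP//B3LYP-D3(BJ)/def2-SVP gives a barrier, counted from the separated molecules, that is 2.7 kcal/mol higher, in electronic energy in the gas phase.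

Where does the step lead? The path has a reaction energy of -11.5 kcal/mol at ωB97M-V/def2-TZVP//B3LYP-D3(BJ)/def2-SVP in the gas phase, in electronic energy, between the minima at the two ends of the path. It also has a reaction energy of -6.2 kcal/mol at B3LYP-D3(BJ)/def2-SVP in the gas phase, in electronic energy, between the minima at the two ends of the path.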